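`CC[c:4]1o[cH:8][cH:5][cH:7]1.FC[CH:9]=[O:6]`

The ring in which the bonds change has six atoms: C4, C7, C5 and C8 of the furan, C9 and O6 of the carbonyl group. I write the ethyl reaction down: `CC[c:4]1o[cH:8][cH:5][cH:7]1.FC[CH:9]=[O:6]>>CC[C@@:4]12O[C@@H:8]([CH:5]=[CH:7]1)[O:6][C@H:9]2CF`. The phenyl reaction puts `c1ccc(-c2ccco2)cc1` where `CCc1ccco1` stands, with the same partner, `O=CCF`.

I read the bonds off the drawing. C4-C9 forms. C8-O6 forms. C9-O6 drops to a single bond. C4-C7 and C5-C8 drop to single bonds, and C7-C5 rises to a double bond.

Now the one change. The group is ethyl in one member and phenyl in the other, and it stands on C4. C4 is an atom that gains a bond, so the change sits directly on a reacting atom. C8 carries a hydrogen in both members.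

Two questions are open. What happens to the barrier? What happens at each new bond?

I need a footing for energies. The level is ωB97M-V/def2-TZVP//B3LYP-D3(BJ)/def2-SVP in the gas phase, the energies are given in electronic energy and a barrier is counted from the separated molecules, unless something else is named. For the barrier, going from the ethyl member to the phenyl member raises the barrier in electronic energy above the separated molecules at ωB97M-V/def2-TZVP//B3LYP-D3(BJ)/def2-SVP in the gas phase by 2.1 kcal/mol, from 20.2 kcal/mol to 22.3 kcal/mol.

Now I turn to the transition states. In each member the reacting atoms form a ring of six atoms, and the shape is endo. The group stands on C4. The next bond to ask about is C4-C9. How long is it in each member? C4-C9 at the transition state of the phenyl member, 1.92 Å, is longer than that bond at the transition state of the ethyl member, 1.88 Å. Then I cross the ring to C8-O6, the new bond at the end that carries no group. C8-O6 at the transition state of the ethyl member, 1.99 Å, is longer than that bond at the transition state of the phenyl member, 1.90 Å.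

Distances are one measure, and bond orders are another. The bond orders are of Wiberg's kind, in the IAO basis, at B3LYP-D3(BJ)/def2-SVP. How much of their change have the forming bonds made? The mean share of their change in bond order that the two forming bonds have made at the transition state of the ethyl member, 52%, and that at the transition state of the phenyl member, 54%, are about the same. How evenly do they change? The synchronicity at the transition state of the phenyl member, 0.89, is larger than that at the transition state of the ethyl member, 0.80. Where on the path does the saddle point stand? The transition state is central in both members.

I follow the step to its end, with the product set against the separated reactants. The reaction energy in electronic energy between the separate, relaxed molecules of the two sides at ωB97M-V/def2-TZVP//B3LYP-D3(BJ)/def2-SVP in the gas phase for the phenyl member, 1.8 kcal/mol, is higher than that for the ethyl member, -1.9 kcal/mol.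

I come back to the two distances and the two barriers. Which distance at the transition state goes with the lower barrier?

In this pair the lower barrier in electronic energy above the separated molecules at ωB97M-V/def2-TZVP//B3LYP-D3(BJ)/def2-SVP in the gas phase goes with the longer C8-O6 distance at the transition state.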